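Let us begin with the ring of atoms in which the bonds change, and you can read it off the reaction as drawn: `O=[S@:1]1[CH2:6][CH:5]=[CH:9][C@H:8](c2ccccc2F)[O:7]1>>O=[S:1]=[O:7].Fc1ccccc1/[CH:8]=[CH:9]\[CH:5]=[CH2:6]`. As drawn, from left to right, this step is a retro-hetero-Diels-Alder loss of sulfur dioxide from a sultine to a diene.

Which atoms make up that ring? Walk round the sultine with me: S1, C6, C5, C9, C8, O7, and from O7 back to S1. It is a six-membered ring holding one sulfur, one oxygen and four carbons. What do these atoms bear? S1 carries an oxygen outside the ring, doubly bonded to it, and S1 is a stereocentre as drawn. C6 is a methylene group, with two hydrogens. C5 and C9 each hold one hydrogen and share the one carbon-carbon double bond of the ring. C8, the other stereocentre, holds one hydrogen and a phenyl group with a fluorine on the carbon next to the point of attachment. O7 holds nothing beyond its two ring bonds. One end of the carbon chain is therefore a bare methylene, and the other end carries the aromatic ring.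

Now, what has to happen to get from left to right? Look for the bonds that go. C6-S1 breaks. C8-O7 breaks. Those two bonds are the only links between the carbon chain and the sulfur-oxygen unit, and with them gone the one molecule becomes two. Does anything form? No new bond appears between atoms that were apart; the rest is a shift of bond order. C6-C5 rises to a double bond. C9-C8 rises to a double bond. C5-C9 drops to a single bond. O7-S1 rises to a double bond. And what comes out? On one side stands sulfur dioxide, with S1 holding O7 and the oxygen it carried from the start. On the other stands the diene, a chain running C6, C5, C9, C8, with a terminal methylene at C6 and the fluorophenyl group on C8. The fluorophenyl group and C5 are drawn cis across C9-C8, and neither product keeps a stereocentre. At the saddle point the reacting atoms form a ring of six atoms, and the shape of that transition state is endo.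

Energies are electronic, at B3LYP-D3(BJ)/def2-SVP in the gas phase, counted from the minimum at the reactant end of the path; how far a bond has come means the share made of its change in Wiberg bond order between the path's two ends. The barrier comes to 21.7 kcal/mol, the reaction energy to +8.0 kcal/mol. At the saddle point C6-S1 measures 2.18 Å (bond order 0.47) and C8-O7 measures 1.99 Å (bond order 0.38). The 134 steps of its class, computed alike, have a median of 55% for how far the two breaking bonds have come at the saddle point, and eight of ten lie between 52% and 57%; here it is 53% on the mean: this step lies at the lower edge of that span, within a point of its end. Of these steps the half with a reaction energy of +6.8 kcal/mol or under has its saddle points at a median of 54%, the other half at 56%: in this class the bonds have come less far at the saddle points of the less uphill steps; this step is of the more uphill half. Three classes, computed alike and ordered by their median reaction energies, each with that median and, behind it, the median of how far the bonds have come at its saddle points: a 1,3-dipolar cycloaddition of a diazo compound to an alkyne, 252 steps: -44.3 kcal/mol, 26%; a Diels-Alder reaction of a 2-pyrone with an alkene, 55 steps: -13.9 kcal/mol, 40%; this step's class, 134 steps: +6.8 kcal/mol, 55%. In this step's class the bonds have come within 3 points of the class's median in eight of ten or more of the steps: so much to allow for on a next step of the class; less far the less uphill that next step is. At the more reliable ωB97M-V/def2-TZVP the median reaction energy for the Diels-Alder reaction of a 2-pyrone with an alkene would be about -21 kcal/mol in place of -13.9 kcal/mol.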